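The 2-chlorophenyl member: `Clc1ccccc1/[CH:3]=[S+:8]/[O-:9].CS[CH:7]=[CH2:6]>>CS[C@H:7]1[C@@H:3](c2ccccc2Cl)[S:8][O:9][CH2:6]1`

The pentafluorophenyl member: `Fc1c(F)c(F)c(/[CH:3]=[S+:8]/[O-:9])c(F)c1F.CS[CH:7]=[CH2:6]>>CS[C@H:7]1[C@@H:3](c2c(F)c(F)c(F)c(F)c2F)[S:8][O:9][CH2:6]1`

One class holds both reactions shown: taken from left to right as drawn, either one is a 1,3-dipolar cycloaddition of a sulfine (a thiocarbonyl oxide) to an alkene.

Both members have the same alkene on the left-hand side: C7 carries the methylthio group, C6 is the methylene end, and a double bond joins the two. Both also have the same sulfine unit, a chain of C3, S8 and O9 with a double bond C3-S8, a formal plus charge on S8 and a formal minus charge on O9. The right-hand side of each member is one neutral molecule with a ring of five atoms: C3, S8, O9, C6, C7. Two bonds form: C3-C7 and O9-C6. C3-S8 drops to a single bond, and C7-C6 drops to a single bond. The formal charges on S8 and O9 are gone.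

The one changed group is the aryl group on C3: 2-chlorophenyl in the one member, pentafluorophenyl in the other. On the left-hand side it is bonded directly to C3, the sulfine carbon; on the right-hand side it is bonded to that same atom, now a ring carbon between S8 and C7. On both sides, then, the changed group stands on an atom whose bonds change. Its halogens are further off. In the 2-chlorophenyl member, one chlorine is on the phenyl carbon next to the point of attachment. In the pentafluorophenyl member, fluorine occupies all five remaining phenyl positions, two of them next to the point of attachment.

Which member has the lower, that is the more negative, reaction energy is said only for differences above 1.0 kcal/mol; neither the kind of energy nor the medium changes: each number is an electronic reaction energy in the gas phase; both reaction energies are defined alike: the difference between the separate, relaxed molecules of the two sides, with the left-hand side subtracted; structures are not part of the comparison: reactants and products are those optimised at B3LYP-D3(BJ)/def2-SVP for both levels. The reaction energies at M06-2X/def2-TZVP are -33.6 kcal/mol (the 2-chlorophenyl member) and -30.3 kcal/mol (the pentafluorophenyl member): a difference of 3.3 kcal/mol, and the 2-chlorophenyl member lies lower. At ωB97M-V/def2-TZVP the reaction energy of the 2-chlorophenyl member is -34.2 kcal/mol and that of the pentafluorophenyl member -31.1 kcal/mol: a difference of 3.1 kcal/mol, and the 2-chlorophenyl member lies lower. The difference, the pentafluorophenyl member's reaction energy less the 2-chlorophenyl member's, is itself a reaction energy: that of a formal exchange, the pentafluorophenyl member's reaction run forwards and the 2-chlorophenyl member's run backwards. The shifts from M06-2X/def2-TZVP to ωB97M-V/def2-TZVP are -0.6 kcal/mol (the 2-chlorophenyl member) and -0.8 kcal/mol (the pentafluorophenyl member); the difference reads +3.3 kcal/mol at M06-2X/def2-TZVP and +3.1 kcal/mol at ωB97M-V/def2-TZVP and so changes by 0.2 kcal/mol. From 376 reactions of this class 480 pairs were formed and counted: this change of level shifts a reaction energy by 0.6 kcal/mol and the difference within a pair by 0.3 kcal/mol, median sizes; in eight pairs out of ten the difference changes by at most 0.7 kcal/mol; of 354 pairs with a lower member at M06-2X/def2-TZVP, that member is still the lower at ωB97M-V/def2-TZVP in 334, the other one in none, and the call is too close in 20; this pair was itself counted. For one more pair from the class, take the difference at ωB97M-V/def2-TZVP to be its value at M06-2X/def2-TZVP: within 0.7 kcal/mol of that value eight times out of ten; the lower member stays the lower in 334 of 354 pairs that can be ranked; one reaction energy alone shifts by 0.6 kcal/mol in the median, at least double the 0.3 kcal/mol of a difference; agreement between the two settings is counted; the accuracy of either level is a separate matter. Carried over unchanged, this pair's difference would be off by 0.2 kcal/mol, within the 0.7 kcal/mol allowed; and the 2-chlorophenyl member keeps the lower reaction energy from M06-2X/def2-TZVP to ωB97M-V/def2-TZVP.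

How often such an estimate holds was counted on some computed cases of the class; for further cases it may hold less often.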